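`COc1ccc([S@@:3](=[O:2])[C@@H:9](C)[CH3:1])cc1`

On S3 sit O2, a para-methoxyphenyl ring and C9, the methine carbon of an isopropyl group; C9 carries one hydrogen, a methyl group and C1, the methyl carbon that holds H1 in the drawing: `COc1ccc([S@@:3](=[O:2])[C@@H:9](C)[CH3:1])cc1>>COc1ccc([S:3][OH:2])cc1.C[CH:9]=[CH2:1]`. The step drawn here, read from left to right, is a sulfoxide syn elimination.

The reactant `COc1ccc([S@@](=O)C(C)C)cc1` is a single neutral molecule, an aryl isopropyl sulfoxide, and S3 is its one stereocentre as drawn. O2 is a terminal oxygen, drawn with a double bond to S3 and with nothing else on it. The two methyl groups on C9 are the same in the plain structure; the labels pick one of them as C1, and H1 is one of the three hydrogens on that carbon. Along the bonds, the path from O2 to H1 runs through S3, C9 and C1. The methoxy group stands on the ring para to S3, and neither it nor the ring has a bond that changes in this step.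

On the sulfur side, C9-S3 breaks, H1-O2 forms and O2-S3 drops to a single bond. S3 is left bearing the aryl ring and O2, and O2 now bears S3 and the former H1: this is the sulfenic acid `COc1ccc(SO)cc1`. H1 has passed from carbon to oxygen, so H1-C1 breaks. On the carbon side, C1-C9 rises to a double bond, which gives propene, `[CH2:1]=[CH:9]C`, with C1 as its methylene end and C9 still bearing its hydrogen and its methyl group.

Barriers from the reactant at its lowest located minimum, in electronic energy, in the gas phase, on geometries optimised at B3LYP-D3(BJ)/def2-SVP. Between M06-2X/def2-TZVP and ωB97M-V/def2-TZVP this step's barrier moves by +1.5 kcal/mol: from 33.8 kcal/mol to 35.3 kcal/mol. In its class, 48 steps computed alike, the same change comes to +1.6 kcal/mol in the median and to between +1.1 kcal/mol and +1.8 kcal/mol in eight of ten: this step lies inside that span. A next step of this class computed alike: its barrier at M06-2X/def2-TZVP plus the class's median, give or take 0.5 kcal/mol, is what to expect at ωB97M-V/def2-TZVP: it held in eight of ten or more of these steps. For this step too the sum came within the allowance: 35.4 kcal/mol, 0.1 kcal/mol from its barrier at ωB97M-V/def2-TZVP; taken as it is, the barrier at M06-2X/def2-TZVP misses that at ωB97M-V/def2-TZVP by 1.5 kcal/mol; this step is one of the 48 steps counted.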